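`N(C(C)(C)C)C(C(=O)N(c1ccc(-c2ocnc2)c(OCC)[c:7]1)C[CH:9]=[CH2:3])=O`

A: The ring carbons bearing the ethoxy group and the nitrogen flank C7, the radical carbon of the aryl ring, and the allyl group on that nitrogen holds C9 and C3: `N(C(C)(C)C)C(C(=O)N(c1ccc(-c2ocnc2)c(OCC)[c:7]1)C[CH:9]=[CH2:3])=O>>[C@@H:9]1(CN(C(=O)C(NC(C)(C)C)=O)c2ccc(-c3ocnc3)c(OCC)[c:7]12)[CH2:3]`.

B: Which bonds change?

A: C9-C7 forms, and C3-C9 becomes a single bond. In the product, C3 carries the radical. What happens here is a closure of a five-membered ring by an aryl radical on an allyl group.

B: What would one expect before any calculation?

A: The forecaster reasoned that an aryl radical would be very reactive, with a small intrinsic barrier for adding to an alkene. It thought the short tether would cost something. It reasoned that the amide would hold the allyl arm near C7, with only slight reorganization needed. The forecaster concluded that the total cost should stay small. It reasoned that the transition state should be early, and that the forming C9-C7 bond should be long there.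

B: What does the saddle point look like?

A: The calculation gives C9-C7 at 2.27 Å at the transition state beside a C3-C9 length of 1.35 Å at the saddle. As to the forming bond, the guess of 2.30 Å for C9-C7 ended up 0.03 Å too long.

B: And the alkene bond on the two sides of the step?

A: The optimised structures have C3-C9 measuring 1.32 Å at the path's start and C3-C9 measuring 1.48 Å at the path's end.

B: What is the barrier?

A: Barriers count from the minimum on the reactant side, as gas-phase electronic energy. A neural network potential named OrbMol v2 gave geometries and energies. The climb comes out as a barrier of 4.0 kcal/mol. The blind forecast of 5.5 kcal/mol for the barrier lay 1.5 kcal/mol too high. A single initial conformer lies behind the barrier.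

B: Where does the step finish?

A: Computed, this step has a reaction energy of -31.6 kcal/mol from start to end of the path. The potential approximates ωB97M-V with def2-TZVPD.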